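`O=C[C:3]1=[CH:8][CH:1]=[CH:9][C@H:4]1[SiH3:7]`

On the ring of the starting material, C4 carries the silyl group and a hydrogen, and the next ring atom, C3, carries an aldehyde group. Ring atoms C8, C1 and C9 each carry one hydrogen and nothing else. Written out with its labels, the step is `O=C[C:3]1=[CH:8][CH:1]=[CH:9][C@H:4]1[SiH3:7]>>O=C[C@:3]1([SiH3:7])[CH:8]=[CH:1][CH:9]=[CH:4]1`. As drawn, from left to right, this step is a [1,5]-sigmatropic shift of a silyl group around a cyclopentadiene ring.

Take the left-hand molecule atom by atom. It is a five-membered carbon ring, and reading round it gives C3, C8, C1, C9, C4 and back to C3. C8 stands next to C3, C9 stands next to C4, and C1 lies across the ring from the C3 and C4 pair, bonded to C8 and C9. The two ring double bonds are C3-C8 and C1-C9. C4 is the one ring carbon with four neighbours: C3, C9, its hydrogen and Si7. C3 has three neighbours: C4, C8 and the aldehyde carbon. So the two groups begin on adjacent ring carbons.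

The right-hand molecule has the same five ring carbons in the same order. C3 now holds both the silyl group and the aldehyde group, and it has four neighbours: C4, C8, the aldehyde carbon and Si7. C4 has three neighbours: C3, C9 and its hydrogen. The ring double bonds of this molecule are C8-C1 and C4-C9.

Now the bonds that have to change. The silicon moves by one ring position, from C4 to C3. The bond Si7-C3 forms. The bond Si7-C4 breaks. That makes one new bond and one lost bond, both at silicon, and Si7 keeps its three hydrogens on both sides. In the ring, the double bonds shift. C3-C8 drops to a single bond, and C1-C9 drops to a single bond. C4-C9 rises to a double bond, and C8-C1 rises to a double bond. The aldehyde group stays on C3 on both sides, and every ring carbon keeps the hydrogens it started with. The silyl group ends on the very atom that bears the aldehyde group.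

A bond's progress is the share made of its change in Wiberg bond order from end to end of the path; the energies, electronic, in the gas phase, at B3LYP-D3(BJ)/def2-SVP, count from the minimum at the reactant end of the path. The barrier comes to 17.4 kcal/mol, the reaction energy to +8.4 kcal/mol. The saddle point in numbers: Si7-C3 2.15 Å (bond order 0.42) and Si7-C4 2.20 Å (bond order 0.37). The 152 steps of its class, computed alike, have a median of 51% for how far the two forming and breaking bonds have come at the saddle point, and eight of ten lie between 49% and 54%; here it is 56% on the mean: this step lies over the upper end of that span. Up to a reaction energy of +1.4 kcal/mol, their median, these steps make up the half with the lower reaction energies, with saddle points at a median of 50%; the other half at 52%: in this class the bonds have come less far at the saddle points of the steps with the lower reaction energies; this step is of the half with the higher reaction energies. Three classes computed alike, in the order of their median reaction energies, each with that median and with the median of how far the bonds have come at its saddle points: a 1,3-dipolar cycloaddition of a diazo compound to an alkyne, 233 steps: -44.0 kcal/mol, 27%; a 4 pi electrocyclic ring closure of a pentadienyl cation, 43 steps: -19.5 kcal/mol, 29%; this step's class, 152 steps: +1.4 kcal/mol, 51%. Eight of ten or more of the steps of this step's class keep within 3 points of its median; allow for as much on a next step of the class; less far the lower that next step's reaction energy.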